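The forecaster thought that the two ends of the dipole in `C/[N+:8]([CH2-:9])=[CH:6]/c1ccc([N+](=O)[O-])cc1.C[C:2]#[CH:1]>>C[N:8]1[CH2:9][C:2](C)=[CH:1][C@H:6]1c1ccc([N+](=O)[O-])cc1` were very different. As drawn, from left to right, this step is a 1,3-dipolar cycloaddition of an azomethine ylide to an alkyne. Partner A is `[CH2-:9]/[N+:8](C)=[CH:6]\c1ccc([N+](=O)[O-])cc1`, which bears C6, N8 and C9, and partner B is `[CH:1]#[C:2]C`, which bears C1 and C2.

I read the drawing before anything else. Two bonds must form, C6-C1 and C9-C2. C1-C2 is drawn triple on the left and double on the right, and C6-N8 is drawn double on the left and single on the right. The product is a five-membered ring. C6 bears the para-nitrophenyl group. C9 is a bare methylene end. C2 bears the methyl group, and C1 bears a hydrogen.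

Now I follow the forecast, one step at a time. The forecaster reasoned that the nitrophenyl group would pull electron density out of C6. It reasoned that C9 would hold the more nucleophilic share of the ylide charge. The forecaster judged that C2 would be slightly more electron-rich, which is probably mistaken, as the methyl group in propyne pushes pi electron density towards the terminal carbon, C1. It argued that C1 could better bear a developing negative charge. The forecaster expected C9-C2 to be clearly shorter at the saddle point than C6-C1.

I write that down and move to the height. The forecaster reasoned that propyne carried no activating group and that the nitrophenyl group lowered the nucleophilicity of the dipole. It judged that the electronic match would be moderate. It expected a barrier clear of the low end. The forecaster thought that bending an alkyne would cost a bit more as well. The forecaster reasoned that two new sigma bonds and a ring would release a great deal of energy. It expected an early transition state with both forming bonds still long.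

Now the calculation. The path runs in one stage, and the saddle point has a single imaginary frequency of 386i cm-1.

I go to the bond at the aryl-bearing carbon. The optimised structure has C6-C1 at 2.46 Å at the transition state. The forecast of 2.45 Å for C6-C1 was 0.01 Å too short, which counts as a hit.

Next I take the bond at the methyl-bearing carbon. The computed geometry shows C9-C2 at 2.35 Å. The forecast of 2.22 Å for C9-C2 was 0.13 Å too short, which counts as a hit.

For scale I turn to the finished ring. It has C6-C1 at 1.51 Å at the product end of the path and C9-C2 at 1.51 Å.

Now the frontier orbitals of the separate partners. Partner A has the HOMO of partner A at -5.1 eV at B3LYP-D3(BJ)/def2-SVP and the LUMO of partner A at -2.3 eV at B3LYP-D3(BJ)/def2-SVP. Partner B has the HOMO of partner B at -7.3 eV at B3LYP-D3(BJ)/def2-SVP and the LUMO of partner B at 1.3 eV at B3LYP-D3(BJ)/def2-SVP. The gap from the HOMO of partner B to the LUMO of partner A at B3LYP-D3(BJ)/def2-SVP, 5.1 eV, is smaller than the gap from the HOMO of partner A to the LUMO of partner B at B3LYP-D3(BJ)/def2-SVP, 6.4 eV.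

I need energies now. Here the level is ωB97M-V/def2-TZVP//B3LYP-D3(BJ)/def2-SVP in the gas phase, energies are told in electronic energy and a barrier is measured from the complex of the two partners, save where something else is named. The path as a whole spans a -78.5 kcal/mol reaction energy at ωB97M-V/def2-TZVP//B3LYP-D3(BJ)/def2-SVP in the gas phase, in electronic energy, between the minima at the two ends of the path.

I go to the cost of reaching the saddle point. The electronic distortion energy of partner A at B3LYP-D3(BJ)/def2-SVP in the gas phase, 8.4 kcal/mol, and that of partner B, 8.2 kcal/mol, are about the same. Next comes an electronic interaction energy of -13.7 kcal/mol between the two distorted partners at the transition state at B3LYP-D3(BJ)/def2-SVP in the gas phase.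

Now the height from the complex. Level after level on the same structures (the saddle point and the minima on both sides, from B3LYP-D3(BJ)/def2-SVP), the barrier in electronic energy above the complex of the two partners in the gas phase reads 7.9 kcal/mol at B3LYP-D3(BJ)/def2-SVP, 6.3 kcal/mol at PBE0-D3(BJ)/def2-SVP, 9.6 kcal/mol at ωB97X-D/6-311+G(d,p), 10.3 kcal/mol at ωB97X-D/def2-TZVP and 8.4 kcal/mol at ωB97M-V/def2-TZVP. The blind forecast of 15.0 kcal/mol for the barrier in electronic energy above the complex of the two partners at ωB97M-V/def2-TZVP//B3LYP-D3(BJ)/def2-SVP in the gas phase was 6.6 kcal/mol too high.

One question is left: how far have the bonds come? By bond order is meant the Wiberg bond order in the IAO basis, by charge the IAO charge, at B3LYP-D3(BJ)/def2-SVP. I check the charge. Partner A has given up 0.08 e of charge at the transition state, and partner B has taken up 0.08 e of charge at the transition state. The forming bonds carry a bond order of 0.21 for C6-C1 at the transition state and a bond order of 0.26 for C9-C2. C6-C1 stands at 20% of its change in bond order, and C9-C2 stands at 25% of its change in bond order. On average the two forming bonds stand at 23% of their change in bond order. The saddle point has a synchronicity of 0.91 at the transition state. At the transition state, C9-C2 and C6-C1 are about equally far along. The blind forecast that the transition state would be early holds: the saddle point is early.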